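I start with what has to be made and broken in `C[C@H:1]1[O:3][CH:6]=[C:8]1Oc1ccccc1>>C/[CH:1]=[C:8](\Oc1ccccc1)[CH:6]=[O:3]`. O3-C1 breaks. O3-C6 rises to a double bond. C8-C1 rises to a double bond. C6-C8 drops to a single bond. That makes one bond broken and three that only change order. I check this against the drawn reactant. It holds a four-membered ring of C1, O3, C6 and C8, with the methyl group on C1 and the phenoxy group on C8. The drawn product has lost that ring, and its chain runs from C1 through C8 and C6 to O3. The step drawn here, read from left to right, is a four-electron ring opening of a 2H-oxete.

Now I fix the footing. The saddle point and the minima on both sides were optimised at B3LYP-D3(BJ)/def2-SVP in gas phase. Every other level here is a single point on those geometries. That leaves two questions. How high is the barrier at each level? How far does each barrier stand from the one at the geometry's own level? I take them in that order.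

One convention comes before any energy: what follows is electronic energy at B3LYP-D3(BJ)/def2-SVP in the gas phase wherever nothing else is named, with each barrier counted from the reactant at its lowest located minimum.

I begin at the geometry's own level, where the calculation finds a barrier of 23.5 kcal/mol in electronic energy above the reactant at its lowest located minimum at B3LYP-D3(BJ)/def2-SVP in the gas phase. Now the single points, taken name by name. The next level on my list brings a barrier of 28.8 kcal/mol in electronic energy above the reactant at its lowest located minimum at M06-2X/6-311+G(d,p)//B3LYP-D3(BJ)/def2-SVP in the gas phase. I keep the name and change the basis set, and I get a barrier of 29.4 kcal/mol in electronic energy above the reactant at its lowest located minimum at M06-2X/def2-TZVP//B3LYP-D3(BJ)/def2-SVP in the gas phase. Then I change the name and have a barrier of 25.7 kcal/mol in electronic energy above the reactant at its lowest located minimum at ωB97X-D/6-311+G(d,p)//B3LYP-D3(BJ)/def2-SVP in the gas phase. My final level yields a barrier of 26.3 kcal/mol in electronic energy above the reactant at its lowest located minimum at ωB97M-V/def2-TZVP//B3LYP-D3(BJ)/def2-SVP in the gas phase.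

Now the far end of the step. What does the whole ring opening come to, from the reactant to the product? I go through the same list. The geometry's own level has a reaction energy in electronic energy between the separate, relaxed molecules of the two sides at B3LYP-D3(BJ)/def2-SVP in the gas phase that comes to -32.2 kcal/mol. Next I write down a reaction energy in electronic energy between the separate, relaxed molecules of the two sides at M06-2X/6-311+G(d,p)//B3LYP-D3(BJ)/def2-SVP in the gas phase that comes to -29.3 kcal/mol. After it stands a reaction energy in electronic energy between the separate, relaxed molecules of the two sides at M06-2X/def2-TZVP//B3LYP-D3(BJ)/def2-SVP in the gas phase that comes to -28.4 kcal/mol. The list goes on with a reaction energy in electronic energy between the separate, relaxed molecules of the two sides at ωB97X-D/6-311+G(d,p)//B3LYP-D3(BJ)/def2-SVP in the gas phase that comes to -29.8 kcal/mol. It closes with a reaction energy in electronic energy between the separate, relaxed molecules of the two sides at ωB97M-V/def2-TZVP//B3LYP-D3(BJ)/def2-SVP in the gas phase that comes to -29.0 kcal/mol.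

That settles the first question, so I go back to the barriers for the second one and keep the same order. I open with the pair nearest the top of my list: going from B3LYP-D3(BJ)/def2-SVP to M06-2X/6-311+G(d,p)//B3LYP-D3(BJ)/def2-SVP, in electronic energy in the gas phase, raises the barrier, counted from the reactant at its lowest located minimum, by 5.3 kcal/mol. Then I take the change of basis set: going from B3LYP-D3(BJ)/def2-SVP to M06-2X/def2-TZVP//B3LYP-D3(BJ)/def2-SVP, in electronic energy in the gas phase, raises the barrier, counted from the reactant at its lowest located minimum, by 5.9 kcal/mol. I turn to the next name: going from B3LYP-D3(BJ)/def2-SVP to ωB97X-D/6-311+G(d,p)//B3LYP-D3(BJ)/def2-SVP, in electronic energy in the gas phase, raises the barrier, counted from the reactant at its lowest located minimum, by 2.2 kcal/mol. And I finish the list: going from B3LYP-D3(BJ)/def2-SVP to ωB97M-V/def2-TZVP//B3LYP-D3(BJ)/def2-SVP, in electronic energy in the gas phase, raises the barrier, counted from the reactant at its lowest located minimum, by 2.8 kcal/mol.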